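Two bonds have to be made in `CCC(=O)[C:8]#[N+:4][S-:6].[CH2:2]=[O:3]>>CCC(=O)[C:8]1=[N:4][S:6][O:3][CH2:2]1`, C8-C2 and S6-O3, and nothing has to break outright. As drawn, from left to right, this step is a 1,3-dipolar cycloaddition of a nitrile sulfide to a carbonyl group. This way round is one of two ways in which these two partners could add; calculation alone does not settle which way such partners take in an experiment. On our board, partner A is `CCC(=O)[C:8]#[N+:4][S-:6]`, which bears N4, S6 and C8, and partner B is `[CH2:2]=[O:3]`, which bears C2 and O3. Beside the two new bonds, we see C8-N4 drawn triple on the left and double on the right, and C2-O3 drops to a single bond. C8 carries the ketone carbonyl with its ethyl group, and C2 carries two hydrogens. The product, `CCC(=O)C1=NSOC1`, holds a five-membered ring.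

Let us write our questions down. What does the saddle point look like? Which partner gives electrons? What does it cost to bend each partner into shape? How high is the climb, and where does the step end?

We start with the saddle point, where the calculation finds 1.96 Å for C8-C2 and 2.57 Å for S6-O3 at the transition state. For comparison, the product end of the path has C8-C2 at 1.52 Å at the product end of the path and S6-O3 at 1.71 Å. By bond order is meant the Wiberg bond order in the IAO basis, by charge the IAO charge, at B3LYP-D3(BJ)/def2-SVP. How far has each new bond come? C8-C2 has made 43% of its change in bond order at the transition state, and S6-O3 has made 29% of its change in bond order. Across both bonds, the two forming bonds have made 36% of their change in bond order on average. We can now place the saddle point on the path: the transition state is early. As for the shape of the path, the path runs in one stage.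

Which way does charge move? Partner A has given up 0.16 e of charge at the transition state, and partner B has taken up 0.16 e of charge at the transition state. Looking at S6 on partner A, we read -0.03 e on S6 at the reactant end of the path and 0.25 e on S6 at the transition state.

Now we turn to the energies. Unless the sentence names something else, read every energy as electronic energy with zero-point energy at ωB97M-V/def2-TZVP on geometries from B3LYP-D3(BJ)/def2-SVP in the gas phase and every barrier as measured from the separated molecules. What does the bending cost each partner? The electronic distortion energy of partner A at B3LYP-D3(BJ)/def2-SVP in the gas phase, 17.8 kcal/mol, is larger than that of partner B, 7.1 kcal/mol. Against that cost we set an electronic interaction energy of -17.2 kcal/mol between the two distorted partners at the transition state at B3LYP-D3(BJ)/def2-SVP in the gas phase. And the climb itself? The calculation gives a barrier of 13.8 kcal/mol in electronic energy with zero-point energy above the separated molecules at ωB97M-V/def2-TZVP//B3LYP-D3(BJ)/def2-SVP in the gas phase. For the step as a whole, we have a reaction energy of -32.5 kcal/mol in electronic energy with zero-point energy between the separate, relaxed molecules of the two sides at ωB97M-V/def2-TZVP//B3LYP-D3(BJ)/def2-SVP in the gas phase.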